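Exam question: for the step `[CH:7]#[N+:1][CH2-:9].CC(C)(C)[CH:5]=[C:6](C)C>>CC(C)(C)[C@H:5]1[CH:7]=[N:1][CH2:9][C:6]1(C)C`, which bonds form, how high is the barrier, how long are the forming bonds at the transition state, and how far along the path does that transition state stand?

On seeing these structures, the forecaster thought that the electron-rich trisubstituted alkene should act as the donor. As drawn, from left to right, this step is a 1,3-dipolar cycloaddition of a nitrile ylide to an alkene. Partner A is `[CH:7]#[N+:1][CH2-:9]`, which bears N1, C7 and C9, and partner B is `C[C:6](C)=[CH:5]C(C)(C)C`, which bears C5 and C6.

Partner A has a triple bond from C7 to N1, a positive formal charge on N1 and a negative formal charge on its methylene end, C9. C7 carries one hydrogen. In partner B a double bond joins C5 and C6; C5 bears a hydrogen and a tert-butyl group, and C6 bears two methyl groups. Two bonds form, C7-C5 and C9-C6, and C5-C6 drops to a single bond. The product is a five-membered ring that holds one nitrogen. In it C7 is doubly bonded to N1, and N1 is singly bonded to C9.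

The forecaster reasoned that partner B would attack through its less substituted carbon, C5. Positive character should then gather at the tertiary carbon C6, and its two methyl groups should stabilise it. The forecaster concluded that C7-C5 would be the shorter of the two forming bonds and that C9-C6 would stay well behind it. The forecaster also expected the fully substituted C6 to keep C9 at a distance, while C7 should close on a carbon that bears a single hydrogen. The forecaster expected the two new sigma bonds to make the step strongly exothermic, and it concluded that the transition state should come early with long forming bonds. The forecaster expected partner B and the groups on both of its alkene carbons to give a barrier above that of an electron-poor alkene without such groups, but it thought the reactivity of partner A would hold the barrier down.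

Now the calculation. As for the energies, the level is ωB97M-V/def2-TZVP//B3LYP-D3(BJ)/def2-SVP in the gas phase, the energies are given in electronic energy and a barrier is counted from the separated molecules, unless something else is named. Over the whole step the calculation finds a reaction energy of -73.6 kcal/mol in electronic energy between the separate, relaxed molecules of the two sides at ωB97M-V/def2-TZVP//B3LYP-D3(BJ)/def2-SVP in the gas phase. Reaching the transition state takes a barrier of 11.6 kcal/mol in electronic energy above the separated molecules at ωB97M-V/def2-TZVP//B3LYP-D3(BJ)/def2-SVP in the gas phase. The blind forecast of 14.0 kcal/mol for the barrier in electronic energy above the separated molecules at ωB97M-V/def2-TZVP//B3LYP-D3(BJ)/def2-SVP in the gas phase proved 2.4 kcal/mol too high.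

The frontier orbitals of the separated molecules come next. Partner A has the HOMO of partner A at -5.8 eV at B3LYP-D3(BJ)/def2-SVP and the LUMO of partner A at -0.5 eV at B3LYP-D3(BJ)/def2-SVP. Partner B has the HOMO of partner B at -6.4 eV at B3LYP-D3(BJ)/def2-SVP and the LUMO of partner B at 0.5 eV at B3LYP-D3(BJ)/def2-SVP. Across the two partners, the gap from the HOMO of partner A to the LUMO of partner B at B3LYP-D3(BJ)/def2-SVP, 6.3 eV, is larger than the gap from the HOMO of partner B to the LUMO of partner A at B3LYP-D3(BJ)/def2-SVP, 5.9 eV.

The geometry of the saddle point is the next question. The optimised structure has C7-C5 measuring 2.47 Å at the transition state. The forecast of 2.20 Å for C7-C5 proved 0.27 Å too short. The other new bond stands with C9-C6 measuring 2.39 Å. The forecast of 2.75 Å for C9-C6 proved 0.36 Å too long. C9-C6 at the transition state, 2.39 Å, is shorter than C7-C5, 2.47 Å. For scale, the finished ring carries C7-C5 measuring 1.52 Å at the product end of the path and C9-C6 measuring 1.55 Å.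

Bond orders describe the same structure in another way. Bond orders are Wiberg bond orders in the IAO basis and charges are IAO charges, at B3LYP-D3(BJ)/def2-SVP. The calculation assigns C7-C5 with a bond order of 0.25 at the transition state and C9-C6 with a bond order of 0.26. Beside them stand C5-C6 with a bond order of 1.60 and N1-C9 with a bond order of 1.43.

How far along the path does the transition state stand? C7-C5 has covered 25% of the way to its product bond order, and C9-C6 has covered 27% of the way to its product bond order. At the transition state, C9-C6 and C7-C5 are about equally far along, and along the path the bonds change in one stage. The two forming bonds have made 26% of their change in bond order on average at the transition state. The blind forecast that the transition state would be early holds: this is an early transition state.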